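The bonds to make and break stand in this scheme, `C[C:7]#[N+:8][CH2-:6].C/[CH:1]=[CH:3]\C(F)(F)F>>C[C:7]1=[N:8][CH2:6][C@H:3](C(F)(F)F)[C@@H:1]1C`: C7-C1 and C6-C3 are the two new bonds, and C1-C3 drops to a single bond.

As drawn, from left to right, this step is a 1,3-dipolar cycloaddition of a nitrile ylide to an alkene.

The ylide is drawn as a chain running C7, N8, C6: C7 carries a methyl group and a triple bond to N8, N8 carries the formal positive charge, and C6 is a methylene end with the formal negative charge. The alkene is drawn cis: C1 has a methyl group and one hydrogen, C3 has a trifluoromethyl group and one hydrogen, and those two groups stand on the same side of the double bond. The product is a neutral five-membered ring holding one nitrogen, a cyclic imine with its double bond between C7 and N8, where the ylide had the triple bond. The two methyl groups sit on the neighbouring ring carbons C7 and C1, and the trifluoromethyl group sits on C3, next to the ring methylene C6. C1 and C3 are stereocentres, each with its configuration drawn.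

The geometries come from B3LYP-D3(BJ)/def2-SVP and stay the same at both levels; each reaction energy is taken between the separate, relaxed molecules of the two sides; the comparison is of electronic energies in the gas phase.

The reaction energy of this step is -74.1 kcal/mol at B3LYP-D3(BJ)/def2-SVP, -67.6 kcal/mol at B3LYP-D3(BJ)/def2-TZVP, a shift of +6.5 kcal/mol.

Over 262 counted steps of this class, the median shift is +4.9 kcal/mol and eight of ten fall between +4.1 kcal/mol and +5.8 kcal/mol; this step is among those counted and lies over that span.

For a further step of this class, the class's rule gives its reaction energy at B3LYP-D3(BJ)/def2-TZVP as the one at B3LYP-D3(BJ)/def2-SVP plus 4.9 kcal/mol, usually to within 0.9 kcal/mol (how far the span above reaches from its median); the margin is on the shift between the two levels alone, not on how accurate either level is.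

On this step: -74.1 kcal/mol plus 4.9 kcal/mol gives -69.2 kcal/mol; the calculation at B3LYP-D3(BJ)/def2-TZVP has -67.6 kcal/mol, 1.6 kcal/mol away, outside the margin.

How often such an estimate holds was counted on some computed cases of the class; for further cases it may hold less often.

This step's reaction energy is better taken from ωB97M-V/def2-TZVP, which on the same geometries gives -80.0 kcal/mol.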